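The ring of reacting atoms at the saddle point of `C[N:6]=[N+:1]=[N-:2].CS(=O)(=O)/[CH:4]=[CH:9]/C>>CS(=O)(=O)[C@@H:4]1[N:2]=[N:1][N:6](C)[C@H:9]1C` has five members: N6, N1 and N2 from the azide, C4 and C9 from the alkene. As drawn, from left to right, this step is a 1,3-dipolar cycloaddition of an azide to an alkene. In the drawn structures N6 carries a methyl group, C4 the methylsulfonyl group and C9 a second methyl group. Two bonds form, N6-C9 and N2-C4, and they close the ring of the product. In the same step, N6-N1 drops to a single bond and C9-C4 drops to a single bond.

The saddle point and the minima on both sides were optimised at B3LYP-D3(BJ)/def2-SVP, and each other level named here is a single point on those structures. How high is the barrier of this step, how far does that number differ from level to level, and what becomes of the reaction energy? The setting, unless another is named: electronic energy, B3LYP-D3(BJ)/def2-SVP, the gas phase, with a barrier measured from the separated molecules. The calculation gives the step a barrier of 9.4 kcal/mol at B3LYP-D3(BJ)/def2-SVP in the gas phase, in electronic energy, above the separated molecules.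

Two single points change the basis set alone. One of them yields a barrier of 9.4 kcal/mol at B3LYP-D3(BJ)/6-31G(d)//B3LYP-D3(BJ)/def2-SVP in the gas phase, in electronic energy, above the separated molecules. The other comes out with a barrier of 14.7 kcal/mol at B3LYP-D3(BJ)/def2-TZVP//B3LYP-D3(BJ)/def2-SVP in the gas phase, in electronic energy, above the separated molecules. Three other levels bring a different functional, two of them a different basis set as well. The first of these provides a barrier of 9.3 kcal/mol at PBE0-D3(BJ)/def2-SVP//B3LYP-D3(BJ)/def2-SVP in the gas phase, in electronic energy, above the separated molecules. The second returns a barrier of 18.0 kcal/mol at M06-2X/def2-TZVP//B3LYP-D3(BJ)/def2-SVP in the gas phase, in electronic energy, above the separated molecules. The third arrives at a barrier of 15.3 kcal/mol at ωB97X-D/6-311+G(d,p)//B3LYP-D3(BJ)/def2-SVP in the gas phase, in electronic energy, above the separated molecules.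

Now the reaction energies, level by level in the same order. The step from the two molecules to the ring has a reaction energy of -32.7 kcal/mol at B3LYP-D3(BJ)/def2-SVP in the gas phase, in electronic energy, between the separate, relaxed molecules of the two sides. The two basis-set single points bring a reaction energy of -32.3 kcal/mol at B3LYP-D3(BJ)/6-31G(d)//B3LYP-D3(BJ)/def2-SVP in the gas phase, in electronic energy, between the separate, relaxed molecules of the two sides and a reaction energy of -23.9 kcal/mol at B3LYP-D3(BJ)/def2-TZVP//B3LYP-D3(BJ)/def2-SVP in the gas phase, in electronic energy, between the separate, relaxed molecules of the two sides. The level with the geometry's basis set and another functional brings a reaction energy of -40.0 kcal/mol at PBE0-D3(BJ)/def2-SVP//B3LYP-D3(BJ)/def2-SVP in the gas phase, in electronic energy, between the separate, relaxed molecules of the two sides. The remaining two levels bring a reaction energy of -29.4 kcal/mol at M06-2X/def2-TZVP//B3LYP-D3(BJ)/def2-SVP in the gas phase, in electronic energy, between the separate, relaxed molecules of the two sides and a reaction energy of -34.4 kcal/mol at ωB97X-D/6-311+G(d,p)//B3LYP-D3(BJ)/def2-SVP in the gas phase, in electronic energy, between the separate, relaxed molecules of the two sides.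

How far does each barrier stand from that of the geometry's own level? For the first basis set, going from B3LYP-D3(BJ)/def2-SVP to B3LYP-D3(BJ)/6-31G(d)//B3LYP-D3(BJ)/def2-SVP, in electronic energy in the gas phase, moves the barrier, counted from the separated molecules, by 0.0 kcal/mol: the two values count as about the same. For the second, going from B3LYP-D3(BJ)/def2-SVP to B3LYP-D3(BJ)/def2-TZVP//B3LYP-D3(BJ)/def2-SVP, in electronic energy in the gas phase, raises the barrier, counted from the separated molecules, by 5.3 kcal/mol. Turning to the other functionals, going from B3LYP-D3(BJ)/def2-SVP to PBE0-D3(BJ)/def2-SVP//B3LYP-D3(BJ)/def2-SVP, in electronic energy in the gas phase, moves the barrier, counted from the separated molecules, by 0.1 kcal/mol: the two values count as about the same. Next, going from B3LYP-D3(BJ)/def2-SVP to M06-2X/def2-TZVP//B3LYP-D3(BJ)/def2-SVP, in electronic energy in the gas phase, raises the barrier, counted from the separated molecules, by 8.6 kcal/mol. Finally, going from B3LYP-D3(BJ)/def2-SVP to ωB97X-D/6-311+G(d,p)//B3LYP-D3(BJ)/def2-SVP, in electronic energy in the gas phase, raises the barrier, counted from the separated molecules, by 5.9 kcal/mol.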